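Exam question: trace the reaction `O=C1CC[N+:7](=[CH2:6])[N-:3]1.C1COC(C[C:4]#[CH:1])O1>>O=C1CC[N:7]2[CH2:6][C:4](CC3OCCO3)=[CH:1][N:3]12` along its path, from the reactant end to the product end, and name the bonds that change, the height of the barrier and the place of the transition state.

As drawn, from left to right, this step is a 1,3-dipolar cycloaddition of an azomethine imine to an alkyne.

The reactant end holds the two partners as drawn. The first partner, `[CH2:6]=[N+:7]1CCC(=O)[N-:3]1`, is a five-membered ring of three carbons and two nitrogens. N7 carries the positive formal charge and a double bond to the methylene carbon C6, which stands outside the ring. N3, bonded to N7 and to the carbonyl carbon of the ring, carries the negative formal charge. The second partner, `[CH:1]#[C:4]CC1OCCO1`, is a terminal alkyne: C1 bears the hydrogen, and C4 bears a methylene group that links it to a five-membered ring with two oxygens.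

Two bonds form: C6-C4 and N3-C1. C6-N7 drops to a single bond. C4-C1 is triple on the left of the arrow and double on the right. In the product `O=C1CC[N:7]2[CH2:6][C:4](CC3OCCO3)=[CH:1][N:3]12` a new five-membered ring shares the nitrogen-nitrogen bond with the old ring. The methylene group and its oxygen ring stay on C4 as drawn, C1 keeps its hydrogen, and the carbonyl group stays as it is.

What the structures leave open is the energy and the place of this change. Two conventions apply along the path. From here on, unless the sentence names something else, read every energy as electronic energy at B3LYP-D3(BJ)/def2-SVP in the gas phase and every barrier as measured from the complex of the two partners. Bond orders are Wiberg bond orders in the IAO basis and charges are IAO charges.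

The path runs in one stage.

Where does the transition state lie? The transition state is reached at 36% of the stretch of the path in which the bonds change. The bonds to read there are C6-C4 and N3-C1. 36% into the stretch of the path in which the bonds change, the electronic energy at B3LYP-D3(BJ)/def2-SVP in the gas phase stands at 14.5 kcal/mol above the complex of the two partners; C6-C4 is 2.18 Å long (bond order 0.34), N3-C1 is 2.23 Å long (0.28).

How high is the barrier? The calculation gives a 14.5 kcal/mol barrier in electronic energy above the complex of the two partners at B3LYP-D3(BJ)/def2-SVP in the gas phase. Beside it stands a 17.1 kcal/mol barrier in electronic energy above the complex of the two partners at ωB97M-V/def2-TZVP//B3LYP-D3(BJ)/def2-SVP in the gas phase.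

Is the transition state early or late? Early or late is judged here by the bond orders: on average the two forming bonds have come 29% of their way at the transition state (early under 40%, late over 60%), which makes it early; the place on the way, in per cent of the stretch, is a second measure.

Then look again at C6-C4 and N3-C1, the two new bonds. 99% into the stretch of the path in which the bonds change, the electronic energy at B3LYP-D3(BJ)/def2-SVP in the gas phase stands at 36.0 kcal/mol below the complex of the two partners; C6-C4 is 1.53 Å long (bond order 0.98), N3-C1 is 1.50 Å long (1.00). The point at 99% of that stretch is not the path's end: its energy stands 15.6 kcal/mol above the minimum at the product end of the path. The step carries a -51.6 kcal/mol reaction energy in electronic energy between the minima at the two ends of the path at B3LYP-D3(BJ)/def2-SVP in the gas phase.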